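`CS[C:8](=[S:2])[O:4][C:3](C)(CC(F)(F)F)[CH3:5]>>CS[C:8]([SH:2])=[O:4].C[C:3](CC(F)(F)F)=[CH2:5]`

`CS[C:8](=[S:2])[O:4][C:3](C)(CC(=O)C(F)(F)F)[CH3:5]>>CS[C:8]([SH:2])=[O:4].C[C:3](CC(=O)C(F)(F)F)=[CH2:5]`

As drawn, from left to right, either reaction is a Chugaev elimination.

A single group separates the two structures: the methylene carbon attached to C3 carries a trifluoromethyl group in the trifluoromethyl member and a trifluoroacetyl group in the trifluoroacetyl member, whose carbonyl carbon is the atom bonded to that methylene carbon. The group is bonded to none of the reacting atoms; one carbon lies between it and C3. The rest of the drawing is common to both members. Each reactant is a xanthate: C8 is double-bonded to S2 and bears a methylthio group and O4, and O4 is bonded to the tertiary carbon C3. Besides the methylene carbon, C3 bears a methyl group and the methyl carbon C5, which carries H5. In each reaction the H5-S2 bond forms, the H5-C5 bond breaks and the C3-O4 bond breaks. In the same step, C5-C3 rises to a double bond, O4-C8 rises to a double bond and C8-S2 drops to a single bond. At the transition state of each member the reacting atoms H5, S2, C8, O4, C3 and C5 form a ring of six atoms. Each reaction gives two products. One is common to both members: C8 bears O4 as a carbonyl oxygen, the methylthio group, and S2, which now carries the former H5. The other is an alkene with its double bond between C3 and C5, and with the methyl group and the methylene carbon, still carrying its group, on C3.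

One set of geometries, from B3LYP-D3(BJ)/def2-SVP, serves both levels; a barrier means, for both members, the height above the reactant at its lowest located minimum; which barrier is the lower is said only for gaps over 1.0 kcal/mol; every barrier below is an electronic energy in the gas phase. For the trifluoromethyl member the barrier at B3LYP-D3(BJ)/def2-SVP is 30.3 kcal/mol, for the trifluoroacetyl member it is 28.4 kcal/mol: the trifluoroacetyl member has the lower barrier, by 1.9 kcal/mol. At ωB97M-V/def2-TZVP one finds a barrier of 36.0 kcal/mol for the trifluoromethyl member and of 36.7 kcal/mol for the trifluoroacetyl member; with 0.7 kcal/mol between the two, the barriers are too close to call. Going from B3LYP-D3(BJ)/def2-SVP to ωB97M-V/def2-TZVP, the barrier of the trifluoromethyl member moves by +5.7 kcal/mol, that of the trifluoroacetyl member by +8.3 kcal/mol; with its sign, as the trifluoroacetyl member's barrier less the trifluoromethyl member's, the gap reads -1.9 kcal/mol and then +0.7 kcal/mol: a move of 2.6 kcal/mol. Taking the counted pairs of the class together, 118 pairs of 132 reactions, a gap moves by 0.8 kcal/mol in the median where a barrier moves by 5.8 kcal/mol (sizes alone), and by 1.5 kcal/mol or less in eight pairs of ten; where the gap is called at B3LYP-D3(BJ)/def2-SVP, in 85 pairs, the order holds at ωB97M-V/def2-TZVP in 64, turns in 1 and is too close to call in 20; this pair is one of those counted. As for a further pair of this class, the gap at ωB97M-V/def2-TZVP is estimated as the gap at B3LYP-D3(BJ)/def2-SVP, plus or minus 1.5 kcal/mol in eight cases of ten; against a gap's 0.8 kcal/mol, a barrier's own median move is 5.8 kcal/mol: twice as much or more; how true either level is lies outside these numbers. Worked on this pair: a move of 2.6 kcal/mol, beyond the allowance of 1.5 kcal/mol; the pair's order, called at B3LYP-D3(BJ)/def2-SVP, comes too close to call at ωB97M-V/def2-TZVP.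

How often such an estimate holds was counted on some computed cases of the class; for further cases it may hold less often.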